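In `Fc1ccc(/[CH:9]=[CH:7]\[CH2:3][O:5][CH:4]=[CH2:6])cc1` the oxygen O5 links a vinyl group, C4 and C6, to an allylic methylene, C3. C3 is joined to the alkene carbon C7, and the other alkene carbon, C9, bears the para-fluorophenyl ring, drawn cis to the methylene across that double bond. To reach `Fc1ccc([C@H:9]([CH2:6][CH:4]=[O:5])[CH:7]=[CH2:3])cc1`, C6-C9 forms and O5-C3 breaks. In the same step C4-O5 rises to a double bond and C3-C7 rises to a double bond, while C6-C4 drops to a single bond and C7-C9 drops to a single bond. The reacting atoms form a ring of six atoms at the transition state, and its shape is a boat.

The forecaster reasoned that trading a carbon-oxygen single bond and a carbon-carbon double bond for a carbonyl group and a carbon-carbon single bond should release energy. It reasoned that the aryl ring would give up its conjugation with the alkene, which should take back a part of that release. The forecaster thought the cis arrangement would already twist the ring out of conjugation, so that the penalty should stay moderate. For the climb, the forecaster argued that the aryl group on C9 would stabilise the character developing at that terminus. The boat was expected to cost extra energy over a chair, though the forecaster judged that the cis aryl group would soften this penalty.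

A convention comes before any energy: what follows is electronic energy at ωB97M-V/def2-TZVP on geometries from B3LYP-D3(BJ)/def2-SVP in the gas phase wherever nothing else is named, with each barrier counted from the reactant at its lowest located minimum. For the saddle point the calculation gives a 40.7 kcal/mol barrier in electronic energy above the reactant at its lowest located minimum at ωB97M-V/def2-TZVP//B3LYP-D3(BJ)/def2-SVP in the gas phase. On the height of the climb, the blind forecast of 32.0 kcal/mol for the barrier in electronic energy above the reactant at its lowest located minimum at ωB97M-V/def2-TZVP//B3LYP-D3(BJ)/def2-SVP in the gas phase was 8.7 kcal/mol too low. The two sides of the reaction are separated by a reaction energy of -15.6 kcal/mol in electronic energy between the separate, relaxed molecules of the two sides at ωB97M-V/def2-TZVP//B3LYP-D3(BJ)/def2-SVP in the gas phase. The blind forecast of -17.0 kcal/mol for the reaction energy in electronic energy between the separate, relaxed molecules of the two sides at ωB97M-V/def2-TZVP//B3LYP-D3(BJ)/def2-SVP in the gas phase was 1.4 kcal/mol too low, which counts as a hit.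

The same saddle point carries other numbers once the kind of energy changes. Zero-point energy is the vibrational energy that a molecule keeps even in its lowest vibrational state. With it included, going from electronic energy to electronic energy with zero-point energy at B3LYP-D3(BJ)/def2-SVP in the gas phase lowers the barrier, counted from the reactant at its lowest located minimum, by 2.2 kcal/mol. Next in the series comes a 38.4 kcal/mol barrier in enthalpy above the reactant at its lowest located minimum at ωB97M-V/def2-TZVP//B3LYP-D3(BJ)/def2-SVP in the gas phase. The harmonic treatment then yields a 39.2 kcal/mol barrier in free energy (harmonic, 1 atm) above the reactant at its lowest located minimum at ωB97M-V/def2-TZVP//B3LYP-D3(BJ)/def2-SVP in the gas phase. With the low modes handled separately, the result is a 39.0 kcal/mol barrier in free energy (low modes after Grimme, 1 atm) above the reactant at its lowest located minimum at ωB97M-V/def2-TZVP//B3LYP-D3(BJ)/def2-SVP in the gas phase. A change of standard state leads to a 39.2 kcal/mol barrier in free energy (harmonic, 1 M) above the reactant at its lowest located minimum at ωB97M-V/def2-TZVP//B3LYP-D3(BJ)/def2-SVP in the gas phase.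

The starting point of the count is the remaining choice. Following the path back from the saddle point ends in a minimum of its own, and counting from there gives a 40.3 kcal/mol barrier in electronic energy above the minimum at the reactant end of the path at ωB97M-V/def2-TZVP//B3LYP-D3(BJ)/def2-SVP in the gas phase.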